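Come to the board with me and read this step: `O[C@@H]([C@@H](C(=O)N[C@@](C(O)=O)(O)C[C@](OCC(F)(F)F)([NH+:10]1CCCC1)[O-:7])N)C.c1ccc[c:2](=[O:8])[nH:6]1>>C([C@@](NC(=O)[C@@H](N)[C@H](O)C)(O)C(=O)O)[C@]([OH:7])(OCC(F)(F)F)[N:10]1CCCC1.[c:2]1([OH:8])cccc[n:6]1`.

Faced with these structures, the forecaster thought of the separated charges on atoms bonded to the same carbon, and it reasoned that they would be badly stabilised in the gas phase.

Now read the drawing yourself. What carries charge? In the substrate O7 has a formal negative charge and N10 a formal positive one, and the pyridone is neutral. Which bonds change? O7-H6 and H10-O8 form, while N10-H10 and N6-H6 break. In the products both molecules are neutral. As drawn, the step is a proton relay through 2-pyridone which converts a zwitterionic tetrahedral adduct into the neutral one.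

What would the forecaster make of the barrier? The forecaster reasoned that the trifluoroethoxy group would temper the basicity of O7 only somewhat. The forecaster judged that O7 would remain basic enough to take H6. It thought that H10 would be quite acidic on a nitrogen next to a carbon with two oxygens. The forecaster concluded that both transfers should be favourable. The forecaster assumed that weak contacts between the two molecules would hold everything in place in the reactants. The forecaster expected little motion of the heavy atoms, and it settled on a figure for the barrier from that.

How would the saddle point look? The forecaster pictured an early and asynchronous transition state. It expected H6 to shift toward O7 first, and it expected H10 to leave N10 after that. The forecaster reasoned that H10 would belong to N10 in the transition structure, with that bond stretched somewhat beyond its normal length. The forecaster reasoned that the contact with O8 would do the stretching, and it guessed a value for N10-H10 and for H10-O8.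

What comes out of the calculation? The neural network potential OrbMol v2 produced both energies and geometries. The scale is gas-phase free energy (low modes treated after Grimme, 1 atm and 298 K), from the path's first minimum; at the start of the path the molecules form one complex. How high is the step? The computation yields a barrier that comes to 2.7 kcal/mol. The blind forecast of 3.0 kcal/mol for the barrier proved 0.3 kcal/mol too high. The start is one located arrangement of the partners, in one conformer, which need not be the lowest.

And the balance of the step? Next comes a -0.4 kcal/mol reaction energy from one end of the path to the other, where the products stay together as one complex.

Now look at the moving protons. The bond orders are of Wiberg's kind, by GFN2-xTB. Take H6 to begin with. In the reactant you find an N6-H6 length of 1.04 Å at the reactant end of the path. At the saddle point you have N6-H6 measuring 1.29 Å in the transition state, alongside a bond order of 0.42 for N6-H6. On the oxygen side, the transition state shows O7-H6 measuring 1.20 Å at the saddle and a bond order of 0.45 for O7-H6. The product shows O7-H6 measuring 1.00 Å at the product end.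

And the carbon-oxygen bond of the pyridone? The transition state carries a bond order of 1.31 for O8-C2 at the saddle.

Now turn to H10. In the reactant you read N10-H10 measuring 1.05 Å at the path's reactant end. The transition state shows N10-H10 measuring 1.22 Å at the transition state. The forecast of 1.15 Å for N10-H10 turned out 0.07 Å too short. Beside that length stands a bond order of 0.51 for N10-H10.

What about the other side of H10? The product has H10-O8 of length 1.00 Å at the end of the path. At the transition state you see a bond order of 0.38 for H10-O8 at the transition state and H10-O8 measuring 1.27 Å in the transition state. The forecast of 1.45 Å for H10-O8 came out 0.18 Å too long. The potential was trained to match ωB97M-V with def2-TZVPD. To agree with DFT on like steps, the energy of the saddle point was lowered by three tenths of a kcal/mol.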